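The question is how high the barrier of this step comes out at each level of theory when the saddle point and the minima on both sides all stem from a single optimisation. In `FC(F)(F)[C:8]([CH:7]=[CH2:4])=[CH2:5].C/[N:9]=[CH:3]/C1OCCO1>>C[N:9]1[CH2:4][CH:7]=[C:8](C(F)(F)F)[CH2:5][C@@H:3]1C1OCCO1`, C8 carries the trifluoromethyl group and is double-bonded to the methylene end C5; its other neighbour, C7, is double-bonded to the methylene end C4. In the partner, N9 carries a methyl group and is double-bonded to C3, and C3 carries a five-membered ring with two oxygen atoms. Two bonds form, C5-C3 and C4-N9. C3-N9, C5-C8 and C7-C4 each drop to a single bond, and C8-C7 rises to a double bond. The step drawn here, read from left to right, is a hetero-Diels-Alder reaction of a diene with a heterodienophile.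

The saddle point and the minima were optimised at B3LYP-D3(BJ)/def2-SVP, and every other level is a single point on those structures. At the saddle point the reacting atoms form a ring of six atoms, and its shape is endo. How high is the barrier at the level of the optimisation? What does each single point give on the same structures, and how far does each of its barriers lie from that value?

What follows is electronic energy at B3LYP-D3(BJ)/def2-SVP in the gas phase, with each barrier counted from the separated molecules, wherever nothing else is named. The step has a barrier of 15.0 kcal/mol at B3LYP-D3(BJ)/def2-SVP in the gas phase, in electronic energy, above the separated molecules. Between its two sides the calculation finds a -40.9 kcal/mol reaction energy at B3LYP-D3(BJ)/def2-SVP in the gas phase, in electronic energy, between the separate, relaxed molecules of the two sides.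

Three single points remain, taken one functional after another. The first of them yields a barrier of 28.0 kcal/mol at B3LYP/def2-SVP//B3LYP-D3(BJ)/def2-SVP in the gas phase, in electronic energy, above the separated molecules. For the two sides of the step it yields a -31.2 kcal/mol reaction energy at B3LYP/def2-SVP//B3LYP-D3(BJ)/def2-SVP in the gas phase, in electronic energy, between the separate, relaxed molecules of the two sides. With B3LYP-D3(BJ)/def2-SVP as the reference, B3LYP/def2-SVP//B3LYP-D3(BJ)/def2-SVP gives a barrier, counted from the separated molecules, that is 13.0 kcal/mol higher, in electronic energy in the gas phase.

The second single point keeps the same basis set and changes the functional. Its result for the saddle point is a barrier of 19.1 kcal/mol at ωB97X-D/def2-SVP//B3LYP-D3(BJ)/def2-SVP in the gas phase, in electronic energy, above the separated molecules. The two sides of the step stand apart by a -48.6 kcal/mol reaction energy at ωB97X-D/def2-SVP//B3LYP-D3(BJ)/def2-SVP in the gas phase, in electronic energy, between the separate, relaxed molecules of the two sides. With B3LYP-D3(BJ)/def2-SVP as the reference, ωB97X-D/def2-SVP//B3LYP-D3(BJ)/def2-SVP gives a barrier, counted from the separated molecules, that is 4.1 kcal/mol higher, in electronic energy in the gas phase.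

The third single point has another functional and another basis set. For the saddle point it returns a barrier of 23.6 kcal/mol at ωB97M-V/def2-TZVP//B3LYP-D3(BJ)/def2-SVP in the gas phase, in electronic energy, above the separated molecules. For the two sides of the step it returns a -39.4 kcal/mol reaction energy at ωB97M-V/def2-TZVP//B3LYP-D3(BJ)/def2-SVP in the gas phase, in electronic energy, between the separate, relaxed molecules of the two sides. With B3LYP-D3(BJ)/def2-SVP as the reference, ωB97M-V/def2-TZVP//B3LYP-D3(BJ)/def2-SVP gives a barrier, counted from the separated molecules, that is 8.6 kcal/mol higher, in electronic energy in the gas phase.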